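What does changing one group do to the barrier when these small nitrogen rings open?

Let us begin with the drawing, before any number. Take the acetyl reactant, `CC(=O)[C:1]1=[N:4][C@H:3](C)[CH2:8]1`. Each of the four reactants is a four-membered ring holding one nitrogen. C1 carries the group that varies and is double-bonded to N4. N4 is joined to C3, which bears a methyl group and a hydrogen. C3 is joined to C8, a methylene, and C8 closes the ring back onto C1. The varied group therefore sits directly on a reacting atom, and the methyl group sits across the ring from it.

The change is the same in all four members, and here it is for the acetyl one: `CC(=O)[C:1]1=[N:4][C@H:3](C)[CH2:8]1>>CC(=O)[C:1](/[N:4]=[CH:3]\C)=[CH2:8]`. C8-C3 breaks. C8-C1 rises to a double bond, N4-C3 rises to a double bond, and C1-N4 drops to a single bond. The ring is gone, an open chain stands in its place, and the varied group is still on C1.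

Now look at what differs. The four groups can be sorted by the atom that they attach to C1. In the acetyl member and the dimethylcarbamoyl member, `C[C@@H]1CC(C(=O)N(C)C)=N1`, that atom is a carbonyl carbon. The carbonyl bears a methyl group in one and a nitrogen with two methyl groups in the other. In the pentafluorophenyl member, `C[C@@H]1CC(c2c(F)c(F)c(F)c(F)c2F)=N1`, it is a carbon of a six-membered ring whose other five carbons each bear a fluorine. In the trimethylsilyl member, `C[C@@H]1CC([Si](C)(C)C)=N1`, it is a silicon with three methyl groups.

What might one guess from these drawings alone? The forecaster reasoned that electron density would spread over all four ring atoms at the transition state. The forecaster argued that a group on C1 able to accept that density should lower the barrier. The forecaster expected that the acetyl group would give the lowest barrier, because its carbonyl would lie coplanar with C1 and act as the strongest acceptor of the four. The forecaster argued that the dimethylcarbamoyl group would come second, because the amide nitrogen would feed its lone pair into the carbonyl. The forecaster judged that the pentafluorophenyl group would come third, because its two ortho fluorines would twist it away from the plane of C1. The forecaster expected that the trimethylsilyl group would give the highest barrier, because it would accept only weakly.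

Now to the calculation. Energies are given in electronic energy at ωB97M-V/def2-TZVP//B3LYP-D3(BJ)/def2-SVP in the gas phase, unless something else is named, and a barrier is counted from the reactant at its lowest located minimum. On the ordering of the four barriers, the blind forecast that the barriers would rise in the order the acetyl member, the dimethylcarbamoyl member, the pentafluorophenyl member and the trimethylsilyl member stays open: the calculation does not settle it: in rising order of the barrier in electronic energy above the reactant at its lowest located minimum at ωB97M-V/def2-TZVP//B3LYP-D3(BJ)/def2-SVP in the gas phase: the dimethylcarbamoyl member, 41.0 kcal/mol, and the trimethylsilyl member, 41.0 kcal/mol, and the acetyl member, 41.2 kcal/mol, and the pentafluorophenyl member, 41.7 kcal/mol, about the same. The four values cover a range of 0.7 kcal/mol between the lowest and the highest value of the barrier in electronic energy above the reactant at its lowest located minimum at ωB97M-V/def2-TZVP//B3LYP-D3(BJ)/def2-SVP in the gas phase in the series.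

The energies from the geometry optimisations offer a second set of barriers to look at. The calculation has a barrier of 37.6 kcal/mol in electronic energy above the reactant at its lowest located minimum at B3LYP-D3(BJ)/def2-SVP in the gas phase for the acetyl member and a barrier of 38.8 kcal/mol in electronic energy above the reactant at its lowest located minimum at B3LYP-D3(BJ)/def2-SVP in the gas phase for the pentafluorophenyl member. Next to these stand a barrier of 37.3 kcal/mol in electronic energy above the reactant at its lowest located minimum at B3LYP-D3(BJ)/def2-SVP in the gas phase for the trimethylsilyl member and a barrier of 38.2 kcal/mol in electronic energy above the reactant at its lowest located minimum at B3LYP-D3(BJ)/def2-SVP in the gas phase for the dimethylcarbamoyl member. Across the series this second set covers a range of 1.5 kcal/mol between the lowest and the highest value of the barrier in electronic energy above the reactant at its lowest located minimum at B3LYP-D3(BJ)/def2-SVP in the gas phase in the series.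

The next quantity to ask about is the reaction energy of each opening. The acetyl opening, from `CC(=O)C1=N[C@H](C)C1` to `C=C(/N=C\C)C(C)=O`, has a reaction energy for the acetyl member of -1.3 kcal/mol in electronic energy between the separate, relaxed molecules of the two sides at ωB97M-V/def2-TZVP//B3LYP-D3(BJ)/def2-SVP in the gas phase. The pentafluorophenyl product `C=C(/N=C\C)c1c(F)c(F)c(F)c(F)c1F` comes with a reaction energy for the pentafluorophenyl member of -0.2 kcal/mol in electronic energy between the separate, relaxed molecules of the two sides at ωB97M-V/def2-TZVP//B3LYP-D3(BJ)/def2-SVP in the gas phase. The dimethylcarbamoyl product `C=C(/N=C\C)C(=O)N(C)C` carries a reaction energy for the dimethylcarbamoyl member of -1.1 kcal/mol in electronic energy between the separate, relaxed molecules of the two sides at ωB97M-V/def2-TZVP//B3LYP-D3(BJ)/def2-SVP in the gas phase. For the trimethylsilyl product `C=C(/N=C\C)[Si](C)(C)C` the computed value is a reaction energy for the trimethylsilyl member of -4.3 kcal/mol in electronic energy between the separate, relaxed molecules of the two sides at ωB97M-V/def2-TZVP//B3LYP-D3(BJ)/def2-SVP in the gas phase.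

And how far have the bonds come at the saddle point? Bond orders are Wiberg bond orders in the IAO basis, at B3LYP-D3(BJ)/def2-SVP. On that scale, the transition state is central in all four members. The one bond that is lost outright is the natural one to inspect next. The optimised structures have C8-C3 measuring 2.16 Å at the transition state of the acetyl member, C8-C3 measuring 2.16 Å at the transition state of the pentafluorophenyl member and C8-C3 measuring 2.16 Å at the transition state of the dimethylcarbamoyl member. Beside these stands C8-C3 measuring 2.14 Å at the transition state of the trimethylsilyl member.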